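`CC(=O)c1ccc([C:8]#[N+:9][N-:2][C:5](C)=[CH2:7])cc1>>CC(=O)c1ccc([C:8]2=[N:9][N:2]=[C:5](C)[CH2:7]2)cc1`

`CCC[C:8]#[N+:9][N-:2][C:5](C)=[CH2:7]>>CCC[C:8]1=[N:9][N:2]=[C:5](C)[CH2:7]1`

One class holds both reactions shown: taken from left to right as drawn, either one is a 1,5-electrocyclisation of an N-vinyl nitrile imine.

Both reactions share one chain of atoms, running from C8 through N9, N2 and C5 to C7, in which C5 carries a methyl group and C7 is a methylene end. On the left-hand side of each reaction stands the open-chain nitrile imine: C8 is triply bonded to N9, N9 bears a formal positive charge, N2 bears a formal negative charge, and C5 is doubly bonded to C7. On the right-hand side stands an uncharged five-membered ring with two adjacent nitrogen atoms. The two ends of the chain are joined there: the new bond C8-C7 forms and closes the ring. C8-N9 is a double bond on the right-hand side, N2-C5 rises to a double bond, and C5-C7 drops to a single bond. No bond between the labelled atoms is gone, while the formal charges on N9 and N2 are. The one group that is changed stands directly on C8, an atom whose bonds change: on the left-hand side it is bonded to the triply bonded C8, on the right-hand side to the ring atom C8 that holds the new bond to C7. In the 4-acetylphenyl member this group is a benzene ring, with its acetyl group further off, para to C8. In the propyl member it is an unbranched chain of three carbon atoms.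

Reaction energies are ranked with their signs, the more negative being the lower, and not ranked at 1.0 kcal/mol or less apart; neither kind of energy has structures of its own: structures and harmonic frequencies are those of B3LYP-D3(BJ)/def2-SVP; both reaction energies are defined alike: the difference between the reactant and the product, each at its lowest located minimum, with the left-hand side subtracted; only the kind of energy changes; level and medium stay B3LYP-D3(BJ)/def2-SVP and the gas phase; the conditions behind a free energy are an ideal gas at 1 atm for each molecule, and 298.15 K.

In electronic energy, -40.1 kcal/mol is computed as the reaction energy of the 4-acetylphenyl member, -38.9 kcal/mol as that of the propyl member: a difference of 1.2 kcal/mol, and the 4-acetylphenyl member lies lower.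

Taken in free energy, the reaction energy is -36.6 kcal/mol in the 4-acetylphenyl member's case and -36.4 kcal/mol in the propyl member's: too close to call, the difference being 0.2 kcal/mol.

The propyl member's reaction energy less the 4-acetylphenyl member's equals the energy of an exchange on paper, in which the propyl member's reaction runs forwards and the 4-acetylphenyl member's backwards.

On going from electronic energy to free energy the reaction energy of the 4-acetylphenyl member shifts by +3.5 kcal/mol, the one of the propyl member by +2.5 kcal/mol; the difference reads +1.2 kcal/mol in electronic energy and +0.2 kcal/mol in free energy and so changes by 1.0 kcal/mol.

Within the class (86 counted pairs from 59 reactions), one reaction energy shifts by 3.6 kcal/mol and a pair's difference by 0.3 kcal/mol (median sizes); in eight pairs out of ten the difference changes by 0.7 kcal/mol at most; a lower member is named in electronic energy in 54 pairs; in free energy that member stays lower in 49, gives way in none, and the call is too close in 5; that count includes this pair.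

Given a further pair from this class, no correction is applied: the difference in electronic energy is taken over in free energy, and eight times out of ten that misses by 0.7 kcal/mol or less; in 49 of the 54 ranked pairs the lower member stays the same; the 0.3 kcal/mol of a difference compares with 3.6 kcal/mol for a reaction energy on its own: at least double; whether the harmonic treatment is right in itself, these counts do not say.

Held against that rule, this pair's difference changes by 1.0 kcal/mol, outside the rule's 0.7 kcal/mol; the ranking that can be given in electronic energy, with the 4-acetylphenyl member lower, is too close to call in free energy.

How often such an estimate holds was counted on some computed cases of the class; for further cases it may hold less often.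

With the geometries unchanged, a better level, ωB97M-V/def2-TZVP, gives electronic reaction energies of -52.0 kcal/mol for the 4-acetylphenyl member and -49.5 kcal/mol for the propyl member. In free energy, by the same corrections as above, they become -48.5 kcal/mol for the 4-acetylphenyl member and -47.0 kcal/mol for the propyl member, so there the 4-acetylphenyl member has the lower reaction energy.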